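In `C/[N:8]=[N+:4](\C)[N-:3]C(=O)C(F)F`, a chain of three nitrogens, N8 carries a methyl group, the middle atom N4 carries a methyl group and a formal positive charge, and N3 carries a formal negative charge and a difluoroacetyl group, attached through its carbonyl carbon. In `Cl[C:7]#[CH:5]`, a triple bond joins C7, which bears a chlorine, to C5, which bears a hydrogen. The product side is the single molecule `C[N:8]1[N:4](C)[N:3](C(=O)C(F)F)[CH:5]=[C:7]1Cl`. The step drawn here, read from left to right, is a 1,3-dipolar cycloaddition of an azimine to an alkyne. The product is a five-membered ring of three nitrogens and two carbons. Two bonds are new: N8-C7 joins the methyl-bearing end nitrogen to the chlorine-bearing carbon, and N3-C5 joins the acylated nitrogen to the hydrogen-bearing carbon. No bond is gone outright. N8-N4, a double bond in the reactant, drops to a single bond, and C7-C5, a triple bond in the reactant, is a double bond in the product. N4 and N3 carry no formal charge in the product, and each of the three ring nitrogens has three single bonds. The comparison is of electronic energies in the gas phase; each reaction energy is taken between the separate, relaxed molecules of the two sides; one set of geometries, optimised at B3LYP-D3(BJ)/def2-SVP, serves both levels. For this step the calculation gives a reaction energy of -62.2 kcal/mol at B3LYP/def2-SVP and of -69.5 kcal/mol at B3LYP-D3(BJ)/def2-SVP; the shift is -7.3 kcal/mol. Within the class, over 413 counted steps, the shift has its median at -8.1 kcal/mol; -9.8 kcal/mol to -6.8 kcal/mol holds eight of ten; this step, one of those counted, lies inside that span. For a further step in this class, the class's rule gives that step's reaction energy at B3LYP-D3(BJ)/def2-SVP as the one at B3LYP/def2-SVP less 8.1 kcal/mol, allowing 1.7 kcal/mol, that span's farthest reach from its median; it is the shift's spread that the margin measures: how near either level comes to the true value is another matter. Worked on this step, -62.2 kcal/mol less 8.1 kcal/mol makes -70.3 kcal/mol, against -69.5 kcal/mol at B3LYP-D3(BJ)/def2-SVP, a gap of 0.8 kcal/mol, inside the margin. B3LYP-D3(BJ)/def2-SVP puts this step's reaction energy too low: on the same geometries ωB97M-V/def2-TZVP gives -66.4 kcal/mol.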